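In `CCOC[CH:9]=[O+:8][BH-:6](C)C>>CCOC[CH2:9][O:8][B:6](C)C`, H6-C9 has to be made and B6-H6 has to be broken. The step drawn here, read from left to right, is a hydride shift from boron to carbon in the Lewis adduct of a borane and a carbonyl compound. The reactant is the adduct of dimethylborane and ethoxyacetaldehyde, joined through O8 to B6. As drawn, O8 bears a positive formal charge and B6 a negative one. B6 carries two methyl groups and H6. C9 is the carbonyl carbon: it is double-bonded to O8 and carries one hydrogen and a methylene group, and that methylene group leads on to the ether oxygen of the ethoxy group. H6 passes from B6 to C9, and C9-O8 drops to a single bond. The product is a borinic ester free of formal charge: B6 holds the two methyl groups and O8, and C9 is a methylene carbon bonded to O8. One level serves throughout, B3LYP-D3(BJ)/def2-SVP, and the energies are electronic; a solvent model enters by single points alone, on the geometries optimised in the gas phase; the zero of every barrier is the reactant at its lowest located minimum. This step has a barrier of 11.5 kcal/mol in the gas phase and one of 14.5 kcal/mol in a conductor-like polarizable continuum model of acetonitrile: the change of medium shifts the barrier by +3.0 kcal/mol. With 257 steps of this class counted, the median shift of the barrier is +2.8 kcal/mol; eight of ten lie between +2.0 kcal/mol and +3.4 kcal/mol; this step is one of the counted; it lies within that span. With a further step of the class in view, to get the barrier in the conductor-like model of acetonitrile, add 2.8 kcal/mol to the one in the gas phase; the margin that goes with the estimate is 0.8 kcal/mol, the farthest that the span runs from its median; the margin takes up the spread of the shift: how near a continuum model comes to a real solvent is another matter. With this step's own numbers the rule reads 11.5 kcal/mol plus 2.8 kcal/mol, or 14.3 kcal/mol; computed in the conductor-like model of acetonitrile, the barrier is 14.5 kcal/mol, a distance of 0.2 kcal/mol, inside the margin; without the 2.8 kcal/mol of the rule the gap is 3.0 kcal/mol.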